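The alkyne `C[C:8]#[C:4]c1cccc(Cl)c1` carries a methyl group on C8 and an aryl ring on C4, and that ring bears one chlorine, meta to the position joined to C4. Its partner, nitrous oxide, `[N-:1]=[N+:2]=[O:6]`, is a bare chain of three atoms, N1, N2 and O6, with a negative formal charge on N1 and a positive one on N2. The step as drawn is `[N-:1]=[N+:2]=[O:6].C[C:8]#[C:4]c1cccc(Cl)c1>>C[c:8]1[n:1][n:2][o:6][c:4]1-c1cccc(Cl)c1`. The step drawn here, read from left to right, is a 1,3-dipolar cycloaddition of nitrous oxide to an alkyne.

The product `C[c:8]1[n:1][n:2][o:6][c:4]1-c1cccc(Cl)c1` is one molecule holding a five-membered ring. Two bonds form. The new O6-C4 bond ties the oxygen end of the chain to the carbon that bears the aryl ring, and the new N1-C8 bond ties the terminal nitrogen to the carbon that bears the methyl group. N2 stands between N1 and O6 in the ring, bonded to neither carbon. No bond between these atoms is gone outright: O6-N2 and N2-N1, drawn as double bonds in the chain, and C4-C8, drawn as a triple bond in the alkyne, all appear as ring bonds in the product. The two formal charges of the chain are absent from the product, which is drawn with none.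

All energies are electronic energies in the gas phase; one set of geometries, optimised at B3LYP-D3(BJ)/def2-SVP, serves both levels; reaction energies are differences between the separate, relaxed molecules of the two sides. At M06-2X/def2-TZVP this step's reaction energy is -40.7 kcal/mol; at ωB97M-V/def2-TZVP it is -44.4 kcal/mol; the shift is -3.7 kcal/mol. In this class, with 119 steps counted, shifts run from -3.9 kcal/mol to -3.0 kcal/mol in eight cases of ten, with a median of -3.3 kcal/mol; this step is among those counted and lies inside that span. Given a further step of the class, the estimate of the reaction energy at ωB97M-V/def2-TZVP is the value at M06-2X/def2-TZVP less 3.3 kcal/mol, allowing 0.6 kcal/mol (how far that span reaches from its median); it is the shift's spread that the margin measures: how near either level comes to the true value is another matter. This step by the rule: -40.7 kcal/mol less 3.3 kcal/mol comes to -44.0 kcal/mol, where ωB97M-V/def2-TZVP gives -44.4 kcal/mol, a gap of 0.4 kcal/mol, inside the margin; the rule aside, 3.7 kcal/mol separates the value at M06-2X/def2-TZVP from the value at ωB97M-V/def2-TZVP.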